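Here is the step, `C/[N:8]=[N+:1](\C)[N-:4]c1ccccc1.C[C:2]#[CH:3]>>C[N:8]1[N:1](C)[N:4](c2ccccc2)[C:2](C)=[CH:3]1`: what happens to its atoms, and how much does the height of its barrier depend on the surroundings?

Take the ring of five reacting atoms at the transition state: N8, N1, N4, C2 and C3. Three of them are the nitrogen chain of `C/N=[N+](\C)[N-]c1ccccc1`, and two are the carbons of the triple bond in `C#CC`.

Walk along the chain. N8 is one end; it carries a methyl group and is joined to N1 by a double bond. N1 is the middle atom; it carries another methyl group and the formal plus charge. N4 is the other end; it carries the phenyl group and the formal minus charge, and a single bond ties it to N1.

Now the alkyne. C2 carries its methyl group, and C3 carries its one hydrogen. Each end of the chain has a carbon to meet, and the product `C[C:2]1=[CH:3][N:8](C)[N:1](C)[N:4]1c1ccccc1` says which: N8, with its methyl group, is bonded to the carbon that bears the hydrogen, and N4, with its phenyl group, is bonded to the carbon that bears the methyl group.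

So two bonds form, N8-C3 and N4-C2. N8-N1 drops to a single bond. C3-C2 is a triple bond in the alkyne and a double bond in the product. The product's ring has five members as drawn: three nitrogens in a row and two carbons. Its atoms are all drawn neutral, so the formal charges of the chain are gone. Every atom of both reactants is still there, and each methyl group and the phenyl group stay on the atoms that held them. What remains to ask is how high the barrier of this ring closure stands.

Energies are electronic, at B3LYP-D3(BJ)/def2-SVP; the barrier is counted from the complex of the two partners; each number in a solvent rests on single points at the gas-phase geometries and is set against the gas phase; 0.5 kcal/mol or less counts as about the same.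

The calculation gives this ring closure a barrier of 21.3 kcal/mol in the gas phase.

The conductor-like model raises the barrier by 0.7 kcal/mol in acetonitrile and raises it by 0.4 kcal/mol in toluene: the second counts as about the same as in the gas phase.

SMD raises the barrier by 0.4 kcal/mol in acetonitrile and leaves it unchanged to the tenth of a kcal/mol in toluene: both count as about the same as in the gas phase.

The conductor-like model and SMD lie within 0.5 kcal/mol of each other in the barrier, for each solvent.

The charges are IAO charges.

The labelled atoms are the chain nitrogens N8, N1 and N4 and the alkyne carbons C2 and C3, and at them N8-C3 and N4-C2 form, N8-N1 drops to a single bond, C3-C2 goes from triple as drawn to double as drawn, and N1-N4 is drawn single on both sides.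

The labelled atoms bear 0.24 e less charge, whatever its sign, at the transition state than at the reactant end of the path.

Of every 100 steps computed alike whose labelled atoms bear over 0.10 e less charge, signs aside, at the transition state, acetonitrile in the conductor-like model lowers the barrier in 31, leaves it about the same in 35 and raises it in 34: this step is one of the 34 with the higher barrier; in SMD acetonitrile leaves this step's barrier about the same.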